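`Br[C:7]#[N+:8][O-:9].COC(=O)[C:4](C(F)(F)F)=[O:1]>>COC(=O)[C@:4]1(C(F)(F)F)[O:9][N:8]=[C:7](Br)[O:1]1`

`[CH:7]#[N+:8][O-:9].COC(=O)[C:4](C(F)(F)F)=[O:1]>>COC(=O)[C@:4]1(C(F)(F)F)[O:9][N:8]=[CH:7][O:1]1`

Read from left to right, both reactions drawn here are of one class: each is a 1,3-dipolar cycloaddition of a nitrile oxide to a carbonyl group.

In both members the carbonyl partner is one and the same molecule, a methyl ester whose adjacent carbonyl carbon C4 bears a trifluoromethyl group and a double bond to O1. The other partner in both is a nitrile oxide: C7 is triple-bonded to N8, which carries a positive formal charge and is singly bonded to O9, which carries a negative one. Two bonds form in each member: C7-O1 links the nitrile oxide carbon to the carbonyl oxygen, and O9-C4 links the nitrile oxide oxygen to the carbonyl carbon. No bond breaks as drawn; O1-C4 drops to a single bond, and C7-N8 is a double bond in the product. The carbonyl group of the ester takes no part in the bonds drawn as changing. The one group that is changed stands on C7: a bromine atom in the bromo member, a hydrogen atom in the hydrogen member. C7 is itself a reacting atom, so the changed group sits directly on an atom that gains a bond. Each product is a neutral five-membered ring running from C4 through O9, N8, C7 and O1 back to C4, with the trifluoromethyl and ester groups both on C4.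

No lower barrier is named where the two lie within 1.0 kcal/mol; all barriers here are electronic energies in the gas phase; the energies at both levels rest on the geometries optimised at B3LYP-D3(BJ)/def2-SVP; a barrier means, for both members, the height above the separated molecules. At B3LYP-D3(BJ)/def2-SVP one finds a barrier of 2.5 kcal/mol for the bromo member and of 6.3 kcal/mol for the hydrogen member: the two lie 3.8 kcal/mol apart, and the bromo member has the lower barrier. For the bromo member the barrier at ωB97M-V/def2-TZVP is 4.7 kcal/mol, for the hydrogen member it is 8.9 kcal/mol: the bromo member has the lower one, by 4.2 kcal/mol. The barriers move by +2.2 kcal/mol for the bromo member and by +2.6 kcal/mol for the hydrogen member between B3LYP-D3(BJ)/def2-SVP and ωB97M-V/def2-TZVP; the hydrogen member's barrier less the bromo member's makes a gap of +3.8 kcal/mol before the change and of +4.2 kcal/mol after, a move of 0.4 kcal/mol. Across 38 counted pairs of 39 reactions in this class, the same change of level moves a barrier by 2.1 kcal/mol in the median and a pair's gap by 0.2 kcal/mol, sizes without sign; eight of ten gaps move by 0.6 kcal/mol or less; of the 33 pairs whose gap is called at B3LYP-D3(BJ)/def2-SVP, the order is kept at ωB97M-V/def2-TZVP by 31, turned round by none and too close to call for 2; the count holds this pair too. If a further pair of this class is in question, the gap at B3LYP-D3(BJ)/def2-SVP stands for the gap at ωB97M-V/def2-TZVP, give or take 0.6 kcal/mol in eight cases of ten; against a gap's 0.2 kcal/mol, a barrier's own median move is 2.1 kcal/mol: twice as much or more; these numbers are on the change of level alone, not on how true either level is. Here the gap moves by 0.4 kcal/mol and so lies within the 0.6 kcal/mol that eight of ten keep; and the order stands: the lower barrier is the bromo member's at B3LYP-D3(BJ)/def2-SVP and at ωB97M-V/def2-TZVP.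

How often such an estimate holds was counted on some computed cases of the class; for further cases it may hold less often.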